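I start from the drawing: `COC(=O)[C:7](S(C)(=O)=O)=[N+:5]=[N-:2].c1cc([C:8]#[CH:9])ccn1>>COC(=O)[C@@:7]1(S(C)(=O)=O)[N:5]=[N:2][C:8](c2ccncc2)=[CH:9]1`. At first sight the forecaster mistook the diazo carbon C7 for the electrophilic end of the dipole, which in a diazo compound is the terminal nitrogen. The forecaster reasoned that the ester group and the methylsulfonyl group on C7 would make the dipole electron-poor.

I pause there and read the structures plainly. As drawn, from left to right, this step is a 1,3-dipolar cycloaddition of a diazo compound to an alkyne. Partner A is `COC(=O)[C:7](=[N+:5]=[N-:2])S(C)(=O)=O`, which bears N2, N5 and C7, and partner B is `[CH:9]#[C:8]c1ccncc1`, which bears C8 and C9. I keep the labels straight. N5 is the middle nitrogen of the diazo unit and N2 is its terminal nitrogen. C7 carries the ester group and the methylsulfonyl group. C8 carries the pyridine ring. C9 is the terminal alkyne carbon and carries one hydrogen. Two bonds form: C7-C9 and N2-C8. C7-N5 drops to a single bond. The triple bond C9-C8 becomes a double bond. Nothing leaves. Every atom of both partners stays in the product. The ring in the product has five atoms: C7, N5, N2, C8 and C9. In that ring N5 is bonded to C7 and N2. N2 is bonded to N5 and C8. C9 is bonded to C8 and C7.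

Back to the forecast. I follow it to its end. The forecaster pictured C9 as the nucleophilic end of partner B. The forecaster argued that the pyridine ring on C8 would hold up bonding to N2. The forecaster expected C7-C9 to run clearly ahead of N2-C8 at the transition state. N2-C8 should therefore stay well longer than C7-C9. The forecaster reasoned that the two substituents on C7 would keep C9 somewhat farther off. The forecaster reasoned that the two acceptors on partner A would meet an alkyne without strong donor power and that the frontier-orbital match would be moderate. That match should decide the height of the barrier. The forecaster concluded that a stable ring and a strong exothermic drive would put the transition state early, with both new bonds still long.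

I fix those expectations in mind and turn to the calculation. Is this a true saddle point, and how many stages does the path have? The transition state has a single imaginary frequency of 468i cm-1. The path runs in one stage. The reacting atoms form a ring of five atoms at that point.

Now the two new contacts, one at a time. I take the carbon-carbon contact. The optimised structure has C7-C9 at 2.12 Å at the transition state. The forecast of 2.25 Å for C7-C9 was 0.13 Å too long, which counts as a hit. Then the carbon-nitrogen contact. Here the saddle point has N2-C8 at 2.34 Å. The forecast of 2.75 Å for N2-C8 was 0.41 Å too long. Where do these two bonds end up? The ring closes with C7-C9 at 1.47 Å at the product end of the path and N2-C8 at 1.44 Å.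

How far have the bonds come? I want electrons now, and lengths will not give me those. Charges are IAO charges and bond orders are Wiberg bond orders in the IAO basis, at B3LYP-D3(BJ)/def2-SVP. I write down a C7-C9 bond order of 0.37 at the transition state and an N2-C8 bond order of 0.25. Beside them stand a C7-N5 bond order of 1.23, a C9-C8 bond order of 2.46 and an N5-N2 bond order of 2.32. C7-C9 has made 35% of its change in bond order, and N2-C8 has made 23% of its change in bond order. The two forming bonds have made 29% of their change in bond order on average. The blind forecast that the transition state would be early holds: the saddle point is early.

Next the flow of charge between the two molecules. Partner A has given up 0.08 e of charge at the transition state, and partner B has taken up 0.08 e of charge at the transition state.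

Energies come next. What follows is electronic energy at ωB97M-V/def2-TZVP on geometries from B3LYP-D3(BJ)/def2-SVP in the gas phase wherever nothing else is named, with each barrier counted from the separated molecules. I begin with the orbitals of the two partners. The gap from the HOMO of partner B to the LUMO of partner A at B3LYP-D3(BJ)/def2-SVP, 4.4 eV, is smaller than the gap from the HOMO of partner A to the LUMO of partner B at B3LYP-D3(BJ)/def2-SVP, 5.8 eV. What does bending the two molecules cost? The electronic distortion energy of partner B at B3LYP-D3(BJ)/def2-SVP in the gas phase, 9.5 kcal/mol, is smaller than that of partner A, 22.2 kcal/mol. Against that cost stands an electronic interaction energy of -16.7 kcal/mol between the two distorted partners at the transition state at B3LYP-D3(BJ)/def2-SVP in the gas phase. The whole step comes with a reaction energy of -48.5 kcal/mol in electronic energy between the separate, relaxed molecules of the two sides at ωB97M-V/def2-TZVP//B3LYP-D3(BJ)/def2-SVP in the gas phase. One question remains, the height of the climb. The barrier in electronic energy above the separated molecules in the gas phase, always with the saddle point and the minima on both sides as optimised at B3LYP-D3(BJ)/def2-SVP, comes to 15.1 kcal/mol at B3LYP-D3(BJ)/def2-SVP, 23.8 kcal/mol at M06-2X/def2-TZVP, 14.8 kcal/mol at PBE0-D3(BJ)/def2-SVP, 19.6 kcal/mol at ωB97X-D/def2-SVP and 21.5 kcal/mol at ωB97M-V/def2-TZVP. The blind forecast of 19.5 kcal/mol for the barrier in electronic energy above the separated molecules at ωB97M-V/def2-TZVP//B3LYP-D3(BJ)/def2-SVP in the gas phase was 2.0 kcal/mol too low, which counts as a hit.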